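`O=[N:2][O:4][CH2:6][OH:3]`

Four atoms make up the ring in which the bonds change at the saddle point: N2, O4, C6 and O3. In the reactant `O=[N:2][O:4][CH2:6][OH:3]` these atoms stand in a chain. N2 is bonded to O4, O4 to the methylene carbon C6, and C6 to the hydroxyl oxygen O3; N2 also carries a terminal oxygen that takes no part. The products are `[O:4]=[CH2:6]` and `O=[N:2][OH:3]`, and reading the two sides against each other fixes what has to happen. O3-N2 forms, which closes the chain into the ring. O4-N2 breaks and C6-O3 breaks, so that the hydroxyl group leaves carbon and ends on nitrogen. C6-O4 rises to a double bond, and the carbonyl compound is released. The whole reaction is `O=[N:2][O:4][CH2:6][OH:3]>>[O:4]=[CH2:6].O=[N:2][OH:3]`.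

The saddle point and the minima on both sides of it were optimised at B3LYP-D3(BJ)/def2-SVP; every other level discussed below is a single point on those same geometries. Two questions are then open. How high is the barrier of this four-atom exchange? And by how much does that number move when the level is changed while the geometries are kept? On the convention, barriers are counted from the minimum at the reactant end of the path; unless something else is named they are given in electronic energy, in the gas phase, at B3LYP-D3(BJ)/def2-SVP.

The dispersion term comes first among the changes, being the one thing that separates the geometry's own level from its plain counterpart: at B3LYP-D3(BJ)/def2-SVP, in electronic energy, the D3(BJ) dispersion term moves the barrier, counted from the minimum at the reactant end of the path, by 0.7 kcal/mol, which counts as about the same. The next change replaces both the density functional and the basis set. Here the calculation finds that going from B3LYP-D3(BJ)/def2-SVP to M06-2X/def2-TZVP//B3LYP-D3(BJ)/def2-SVP, in electronic energy in the gas phase, raises the barrier, counted from the minimum at the reactant end of the path, by 8.8 kcal/mol. For the last of the levels considered, the calculation finds that going from B3LYP-D3(BJ)/def2-SVP to ωB97M-V/def2-TZVP//B3LYP-D3(BJ)/def2-SVP, in electronic energy in the gas phase, raises the barrier, counted from the minimum at the reactant end of the path, by 4.8 kcal/mol.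

With the shifts stated, the barriers themselves can be set out in the same order of levels. According to the calculations, the barrier in electronic energy above the minimum at the reactant end of the path in the gas phase, always with the saddle point and the minima on both sides as optimised at B3LYP-D3(BJ)/def2-SVP, comes to 41.1 kcal/mol at B3LYP-D3(BJ)/def2-SVP, 41.8 kcal/mol at B3LYP/def2-SVP, 49.9 kcal/mol at M06-2X/def2-TZVP and 45.9 kcal/mol at ωB97M-V/def2-TZVP.

What remains is the energy balance between the two ends of the path, which was evaluated in the same way. At the geometry's own level the calculation gives a reaction energy in electronic energy between the minima at the two ends of the path at B3LYP-D3(BJ)/def2-SVP in the gas phase that comes to 13.8 kcal/mol. Leaving out the dispersion term gives a reaction energy in electronic energy between the minima at the two ends of the path at B3LYP/def2-SVP//B3LYP-D3(BJ)/def2-SVP in the gas phase that comes to 13.3 kcal/mol. The third level gives a reaction energy in electronic energy between the minima at the two ends of the path at M06-2X/def2-TZVP//B3LYP-D3(BJ)/def2-SVP in the gas phase that comes to 16.4 kcal/mol. The fourth gives a reaction energy in electronic energy between the minima at the two ends of the path at ωB97M-V/def2-TZVP//B3LYP-D3(BJ)/def2-SVP in the gas phase that comes to 14.3 kcal/mol.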